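Student: How far off was a forecast made from the drawn structures alone, and what does the calculation give for this step?

Tutor: Begin with what the forecaster had in front of it. It could see the two structures, the bonds that change, the level, the medium and the question. It could see no number of the calculation, neither an energy nor a length. The step as drawn is `C[C:4](=O)[N:3](O)C[NH:5][CH:1]=O>>C[C:4](=O)[NH:5]C[N:3](O)[CH:1]=O`.

Read the left side carefully. N3 carries the hydroxyl group and the acetyl group, whose carbonyl carbon is C4. N5 carries a hydrogen and the formyl group, whose carbon is C1. One methylene bridge joins the two nitrogens. On the right side the two carbonyl groups have traded places, while the bridge, the hydroxyl group and the hydrogen on N5 stay where they were. Two bonds form, N3-C1 and N5-C4, and two bonds break, N5-C1 and N3-C4. Each nitrogen loses one carbonyl carbon and gains the other.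

Now follow the forecaster's reasoning. The forecaster reasoned that all four changes would be tied together in one motion. The forecaster pictured N3, C4, N5 and C1 in a four-center array with the bridge spanning the two nitrogens on one side. It reasoned that each carbonyl carbon would be partly bonded to two nitrogens at that moment. The forecaster argued that the nitrogen lone pairs would lose their amide conjugation while the partial bonds were long. The forecaster judged that nothing in the structure would stabilize this arrangement. The hydroxyl group was thought to weaken N3 slightly as a donor and to leave the character of the step unchanged. The forecaster expected a barrier in the range of forced four-center exchanges.

The geometry came from a second line of thought. The forecaster reasoned that the two sides of the reaction would differ only slightly in energy. It concluded that the transition state should sit about midway along the path. The forecaster expected the breaking N5-C1 and the forming N5-C4 to have comparable lengths. N5-C4 should be slightly the longer one since the acetyl carbon should approach a little more reluctantly.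

Now we can turn to the calculation, and to the energies. Barriers are counted from the minimum at the reactant end of the path; unless something else is named they are given in electronic energy, in the gas phase, at B3LYP-D3(BJ)/def2-SVP. For the step as a whole, the calculation arrives at a reaction energy in electronic energy between the minima at the two ends of the path at B3LYP-D3(BJ)/def2-SVP in the gas phase that comes to 7.7 kcal/mol. At this level, those two minima lie further apart in energy than the forecaster expected. The climb comes out as a barrier of 93.7 kcal/mol in electronic energy above the minimum at the reactant end of the path at ωB97M-V/def2-TZVP//B3LYP-D3(BJ)/def2-SVP in the gas phase. A second evaluation gives a barrier of 95.7 kcal/mol in electronic energy above the minimum at the reactant end of the path at M06-2X/def2-TZVP//B3LYP-D3(BJ)/def2-SVP in the gas phase. The third figure is a barrier of 97.6 kcal/mol in electronic energy above the minimum at the reactant end of the path at B3LYP-D3(BJ)/def2-SVP in the gas phase. The blind forecast of 52.0 kcal/mol for the barrier in electronic energy above the minimum at the reactant end of the path at B3LYP-D3(BJ)/def2-SVP in the gas phase came out 45.6 kcal/mol too low.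

Next comes the geometry. The reacting atoms form a ring of four atoms at the transition state, and the bonds at N5 are the ones to look at now. The optimised structures have N5-C4 measuring 1.39 Å at the product end of the path, against N5-C4 measuring 2.09 Å at the transition state. The forecast of 2.05 Å for N5-C4 came out 0.04 Å too short, which counts as a hit. The other bond at N5 appears as N5-C1 measuring 1.35 Å at the reactant end of the path, against N5-C1 measuring 2.18 Å at the transition state. The forecast of 1.98 Å for N5-C1 came out 0.20 Å too short. The guess that N5-C4 would be the longer of the two at the transition state did not hold.

The bonds at N3 complete the ring. One of them stands at N3-C1 measuring 1.36 Å at the product end of the path, against N3-C1 measuring 1.54 Å at the transition state. Its partner stands at N3-C4 measuring 1.38 Å at the reactant end of the path, against N3-C4 measuring 1.65 Å at the transition state.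

What remains is the electronic picture of that ring. The charges are IAO charges and the bond orders are of Wiberg's kind, in the IAO basis. Among the charges, the nitrogen that keeps its hydrogen has a charge of -0.32 e on N5 at the reactant end of the path, against a charge of -0.60 e on N5 at the transition state. The nitrogen bearing the hydroxyl group has a charge of -0.03 e on N3 at the reactant end of the path, against a charge of 0.11 e on N3 at the transition state. For the forming pair, the bond order of N5-C4 at the transition state, 0.34, is smaller than that of N3-C1, 0.80. For the breaking pair, the bond order of N3-C4 at the transition state, 0.66, is larger than that of N5-C1, 0.29.

How far has each bond come? N3-C1 has covered 65% of the way to its product bond order at the transition state, and N5-C4 has covered 29% of the way to its product bond order. N5-C1 has covered 78% of the way to its product bond order, and N3-C4 has covered 43% of the way to its product bond order. On average the four forming and breaking bonds stand at 54% of their change in bond order. The blind forecast that the transition state would be central holds: the saddle point is central.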